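Two bonds have to be made when `Clc1ccccc1[C:1]#[N+:2][O-:9]` meets `C[C:5]#[C:7]CO`: one from C1 and one from O9, each to a carbon of the triple bond C5-C7. No bond has to be broken outright. Every atom of both molecules reappears in the product, and N2 remains bonded to C1 and to O9. The molecule that holds these three atoms carries the chlorophenyl group on C1, a formal positive charge on N2 and a formal negative charge on O9. Its partner has a methyl group on C5 and a hydroxymethyl group on C7. The new ring has five atoms: C1, N2, O9, C5 and C7. C1-N2 and C5-C7, triple bonds as drawn, both end up as ring bonds.

The two ends of the alkyne carry different groups, and that opens a fork. Path 2 joins C1 to C7 and O9 to C5: `Clc1ccccc1[C:1]#[N+:2][O-:9].C[C:5]#[C:7]CO>>C[c:5]1[o:9][n:2][c:1](-c2ccccc2Cl)[c:7]1CO`. Its product, `C[c:5]1[o:9][n:2][c:1](-c2ccccc2Cl)[c:7]1CO`, has the methyl group on the ring carbon bonded to O9 and the hydroxymethyl group on the ring carbon bonded to C1. Path 1 joins C1 to C5 and O9 to C7: `Clc1ccccc1[C:1]#[N+:2][O-:9].C[C:5]#[C:7]CO>>C[c:5]1[c:1](-c2ccccc2Cl)[n:2][o:9][c:7]1CO`. Its product, `C[c:5]1[c:1](-c2ccccc2Cl)[n:2][o:9][c:7]1CO`, has the two groups the other way round, with the hydroxymethyl group on the ring carbon bonded to O9 and the methyl group on the ring carbon bonded to C1. Each path makes two bonds and builds the same ring skeleton. They differ in which alkyne carbon meets which end of the other molecule.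

For the changing bonds, bond orders are Wiberg bond orders in the IAO basis, at B3LYP-D3(BJ)/def2-SVP. Several questions are then open. At each transition state, how long are the two new bonds, and how far have they come? How high is each barrier? Where do the two transition states stand along their paths, and which product lies deeper?

In both paths the reacting atoms form a ring of five atoms at the transition state. Take path 2, where C1 approaches C7 and O9 approaches C5. The optimised structure has lengths of 2.24 Å for C1-C7 and 2.32 Å for O9-C5 at the transition state of path 2. The two forming bonds have made 19% of their change in bond order on average, and the structure comes with a synchronicity of 0.89 at the transition state of path 2.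

Path 1 pairs the atoms the other way, C1 with C5 and O9 with C7. Its saddle point shows lengths of 2.20 Å for C1-C5 and 2.38 Å for O9-C7 at the transition state of path 1. The two forming bonds have made 20% of their change in bond order on average, and the structure comes with a synchronicity of 0.84 at the transition state of path 1.

The reasoning now needs energies. Unless the sentence names something else, read every energy as electronic energy at ωB97M-V/def2-TZVP on geometries from B3LYP-D3(BJ)/def2-SVP in the gas phase and every barrier as measured from the separated molecules. Both paths start from the same two molecules, and their barriers can be set side by side directly. Going from path 1 to path 2 raises the barrier in electronic energy above the separated molecules at ωB97M-V/def2-TZVP//B3LYP-D3(BJ)/def2-SVP in the gas phase by 1.2 kcal/mol, from 13.1 kcal/mol to 14.3 kcal/mol. Path 1 is favoured over path 2, of the paths computed.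

What sets the two transition states apart? Bond progress is the place to begin: the mean share of their change in bond order that the two forming bonds have made at the transition state of path 1, 20%, and that at the transition state of path 2, 19%, are about the same. Their position along the path comes next, and the transition state is early in both paths. The two products are different molecules, and their energies can be compared as well: the reaction energy in electronic energy between the separate, relaxed molecules of the two sides at ωB97M-V/def2-TZVP//B3LYP-D3(BJ)/def2-SVP in the gas phase on path 2, -85.6 kcal/mol, is lower than that on path 1, -82.4 kcal/mol. A second pair of barriers comes from the method behind the geometries: the barrier in electronic energy above the separated molecules at B3LYP-D3(BJ)/def2-SVP in the gas phase on path 2, 10.2 kcal/mol, is higher than that on path 1, 7.9 kcal/mol.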